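In `C/[N+:9]([CH2-:3])=[CH:5]/C#N.CC(=O)O[CH:4]=[CH2:1]>>CC(=O)O[C@H:4]1[CH2:3][N:9](C)[C@@H:5](C#N)[CH2:1]1` the bonds to be made are C5-C1 and C3-C4, and no bond on the drawing is cut outright. The C1-C4 bond drops to a single bond.

The step drawn here, read from left to right, is a 1,3-dipolar cycloaddition of an azomethine ylide to an alkene.

What does the ylide consist of? In `[CH2-:3]/[N+:9](C)=[CH:5]\C#N` the reacting part is an open chain of three atoms: C3, N9 and C5. C3 is a methylene end and carries the formal negative charge. N9 carries the formal positive charge and a methyl group, and it is joined to C3 by a single bond and to C5 by a double bond. C5 bears one hydrogen and the cyano group.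

What does the alkene bring? In `[CH2:1]=[CH:4]OC(C)=O` the two alkene carbons are C1 and C4. C1 is a methylene end with two hydrogens. C4 bears one hydrogen and the oxygen of an acetoxy group.

Which atom meets which? C5, the ylide carbon with the cyano group, bonds to C1, the methylene end of the alkene. C3, the methylene end of the ylide, bonds to C4, the alkene carbon with the acetoxy group. The transition state of this step has the exo shape.

What is new in the product? `CC(=O)O[C@@H:4]1[CH2:1][C@H:5](C#N)[N:9](C)[CH2:3]1` has a ring of five atoms, closed by the new bonds C5-C1 and C3-C4. C4 now bears the acetoxy group and C5 the cyano group, and both are stereocentres as drawn. N9 has three single bonds, to C3, to C5 and to its methyl group, and carries no formal charge.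

Electronic energies in the gas phase, barriers from the complex of the two partners; both levels on geometries from B3LYP-D3(BJ)/def2-SVP. From the separated molecules this step's barrier at B3LYP/def2-SVP reads 8.6 kcal/mol; they first bind to a complex 3.3 kcal/mol below them, and from that complex the barriers here are counted. Keep basis-set superposition in mind: with a double-zeta basis, partners that sit close use each other's basis functions, so the complex and the saddle point both come out a few kcal/mol too low relative to the separated molecules.

-2.0 kcal/mol: by so much this step's barrier moves from B3LYP/def2-SVP, 11.9 kcal/mol, to B3LYP-D3(BJ)/def2-SVP, 9.9 kcal/mol. Among the 308 steps of its class computed alike the median move is -2.1 kcal/mol; between -3.2 kcal/mol and -1.3 kcal/mol lie eight of ten: this step lies inside that span. What to allow for on a next step of this class computed alike: 1.1 kcal/mol around the barrier at B3LYP/def2-SVP with the class's median added, as in eight of ten or more of these steps. For this step the sum is 9.8 kcal/mol and the barrier at B3LYP-D3(BJ)/def2-SVP 9.9 kcal/mol: 0.1 kcal/mol apart, within the allowance; without the median added the miss is 2.0 kcal/mol; this step is one of the 308 steps counted.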